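Let me read the drawing before anything else. The molecule is `c1c[c:1](C2CCC2)[cH:5][cH:8][c:13]1[O:7][CH2:2][CH:9]=[CH2:10]`. I find a benzene ring with two groups on it. C13 carries the ether oxygen O7. O7 carries the allyl chain, which runs C2, C9, C10. C9 and C10 share the double bond, and C10 is the terminal methylene. C8 sits next to C13 and holds a hydrogen. C5 stands next to C8 and also holds a hydrogen. C1 comes next to C5, across the ring from C13, and carries the cyclobutyl group. So the cyclobutyl group stands para to the oxygen. C1 belongs to neither bond that forms or breaks.

Now I look for atoms that could link up. C10 can reach C8. That closes a loop of C13, O7, C2, C9, C10 and C8, six atoms in all.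

The whole change, as drawn, is `c1c[c:1](C2CCC2)[cH:5][cH:8][c:13]1[O:7][CH2:2][CH:9]=[CH2:10]>>C1=C[C:1](C2CCC2)=[CH:5][C@@H:8]([CH2:10][CH:9]=[CH2:2])[C:13]1=[O:7]`. C8-C10 forms. O7-C2 breaks. That is one bond made and one bond lost. The rest is a shift of double bonds. C13-O7 rises to a double bond. C2-C9 rises to a double bond. C9-C10 drops to a single bond. C8-C13 drops to a single bond. C8-C5 drops to a single bond. C5-C1 rises to a double bond. C8 ends up holding its hydrogen and the allyl chain, now attached through C10. The ring ends as a ketone, with C13 as the carbonyl carbon.

Where is the fork? The bonds give none. Both paths make C8-C10 and break O7-C2. They differ by name: boat and chair. At the boat saddle point, the six atoms of the ring in which the bonds form and break lie roughly as in the boat form of cyclohexane. At the chair saddle point they lie roughly as in its chair form. The boat path leads to `[CH2:2]=[CH:9][CH2:10][C@@H:8]1[CH:5]=[C:1](C2CCC2)C=C[C:13]1=[O:7]` and the chair path leads to `[CH2:2]=[CH:9][CH2:10][C@H:8]1[CH:5]=[C:1](C2CCC2)[CH:12]=[CH:3][C:13]1=[O:7]`. I compare the two and see one change, the handedness at C8. They are mirror images, but the hand drawn is arbitrary: the reactant is achiral, so each path gives both enantiomers.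

The forecaster reasoned that nothing in the allyl chain would tell the two shapes apart. The forecaster reasoned that the cyclobutyl group on C1 would act on both paths almost equally. It reasoned that the deciding factor should lie in the two shapes themselves. It argued that the chair would keep the two developing bonds staggered. It thought that the boat would bring eclipsing against the ring atoms. The forecaster expected that the chair path would have the lower barrier. It guessed a size for the gap as well.

Unless something else is named, an energy here is an electronic energy at ωB97M-V/def2-TZVP on geometries from B3LYP-D3(BJ)/def2-SVP in the gas phase and a barrier is counted from the reactant at its lowest located minimum. Now the two barriers: the blind forecast that the chair path would have the lower barrier holds: the barrier in electronic energy above the reactant at its lowest located minimum at ωB97M-V/def2-TZVP//B3LYP-D3(BJ)/def2-SVP in the gas phase on the boat path, 44.9 kcal/mol, is higher than that on the chair path, 40.7 kcal/mol. As for the size of the gap, the blind forecast of 3.0 kcal/mol for the gap by which the chair path would lie below the other, both barriers taken in electronic energy above the reactant at its lowest located minimum at ωB97M-V/def2-TZVP//B3LYP-D3(BJ)/def2-SVP in the gas phase, came out 1.2 kcal/mol too small, which counts as a hit.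

I note the difference on its own. The barrier in electronic energy above the reactant at its lowest located minimum at ωB97M-V/def2-TZVP//B3LYP-D3(BJ)/def2-SVP in the gas phase of the chair path lies 4.2 kcal/mol below that of the boat path. The chair path is favoured over the boat path, of the paths computed.

Next I ask where the two paths end in energy. The reaction energy in electronic energy between the reactant and the product, each at its lowest located minimum at ωB97M-V/def2-TZVP//B3LYP-D3(BJ)/def2-SVP in the gas phase on the boat path, 8.1 kcal/mol, and that on the chair path, 8.1 kcal/mol, are about the same.

Then I go to the saddle points themselves. Charges are IAO charges and bond orders are Wiberg bond orders in the IAO basis, at B3LYP-D3(BJ)/def2-SVP. Where does each saddle point stand on its path? The transition state is central in both paths. Now the forming bond against the breaking bond, boat path to start with. At the boat transition state, C8-C10 is less advanced than O7-C2. I check the same pair on the chair path. At the chair transition state, C8-C10 is less advanced than O7-C2. Then I set the two saddle points side by side. The two paths are about the same in the share of its change in bond order that C8-C10 has made, the share of its change in bond order that O7-C2 has made, the charge on C8, the charge on O7, the charge on C2 and the charge on C10, all at the transition state.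

One comparison remains. The barrier in electronic energy above the reactant at its lowest located minimum at B3LYP-D3(BJ)/def2-SVP in the gas phase on the chair path, 34.7 kcal/mol, is lower than that on the boat path, 37.8 kcal/mol.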